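Question: how high is the barrier of the step `COC(=O)[C:1](C(C)=O)=[N+:3]=[N-:8].C/[CH:2]=[CH:4]\[N+](=O)[O-]>>COC(=O)[C@@:1]1(C(C)=O)[N:3]=[N:8][C@@H:2](C)[C@H:4]1[N+](=O)[O-]`, and what does that one word cover?

Bonds C1-C4 and N8-C2 form, and C1-N3 and C4-C2 each drop to a single bond. As drawn, from left to right, this step is a 1,3-dipolar cycloaddition of a diazo compound to an alkene. C1 carries the ester group and the acetyl group, C4 the nitro group and C2 the methyl group, and the five atoms C1, N3, N8, C2 and C4 close a ring.

Three things are open: how high does the saddle point lie, how does that height depend on the kind of energy, and from which zero is it counted?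

Energies are given in electronic energy at ωB97M-V/def2-TZVP//B3LYP-D3(BJ)/def2-SVP in the gas phase and a barrier is counted from the separated molecules, unless something else is named. The calculation gives a barrier of 21.2 kcal/mol at ωB97M-V/def2-TZVP//B3LYP-D3(BJ)/def2-SVP in the gas phase, in electronic energy, above the separated molecules.

Now the kinds of energy, one after another. Zero-point energy is the vibrational energy that a molecule keeps even at absolute zero. With that term the count arrives at a barrier of 22.7 kcal/mol at ωB97M-V/def2-TZVP//B3LYP-D3(BJ)/def2-SVP in the gas phase, in electronic energy with zero-point energy, above the separated molecules. Enthalpy comes next, with a barrier of 21.9 kcal/mol at ωB97M-V/def2-TZVP//B3LYP-D3(BJ)/def2-SVP in the gas phase, in enthalpy, above the separated molecules. Free energy follows, with a barrier of 37.4 kcal/mol at ωB97M-V/def2-TZVP//B3LYP-D3(BJ)/def2-SVP in the gas phase, in free energy (harmonic, 1 atm), above the separated molecules. Treating the low modes after Grimme yields a barrier of 37.5 kcal/mol at ωB97M-V/def2-TZVP//B3LYP-D3(BJ)/def2-SVP in the gas phase, in free energy (low modes after Grimme, 1 atm), above the separated molecules. The standard state comes last, and here the step has a barrier of 35.6 kcal/mol at ωB97M-V/def2-TZVP//B3LYP-D3(BJ)/def2-SVP in the gas phase, in free energy (low modes after Grimme, 1 M), above the separated molecules.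

So far every number has started from the separated molecules. The two partners also form a complex, and the count can start at that minimum. From this second zero, and back in electronic energy, the saddle point has a barrier of 28.3 kcal/mol at ωB97M-V/def2-TZVP//B3LYP-D3(BJ)/def2-SVP in the gas phase, in electronic energy, above the complex of the two partners. Free energy with the low modes after Grimme, on the same zero, comes to a barrier of 30.4 kcal/mol at ωB97M-V/def2-TZVP//B3LYP-D3(BJ)/def2-SVP in the gas phase, in free energy (low modes after Grimme, 1 atm), above the complex of the two partners. Counted from the complex of the two partners the barrier in electronic energy at B3LYP-D3(BJ)/def2-SVP in the gas phase is 10.8 kcal/mol higher than counted from the separated molecules. The depth of the complex is no sharp number here: in a double-zeta basis close partners borrow each other's basis functions, and that lowers both the complex and the transition state by a few kcal/mol against the separated molecules.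

Where does the step lead? It ends at `COC(=O)[C@@]1(C(C)=O)N=N[C@@H](C)[C@H]1[N+](=O)[O-]`. The step has a -10.3 kcal/mol reaction energy at ωB97M-V/def2-TZVP//B3LYP-D3(BJ)/def2-SVP in the gas phase, in electronic energy, between the minima at the two ends of the path. It also has a -2.0 kcal/mol reaction energy at B3LYP-D3(BJ)/def2-SVP in the gas phase, in electronic energy, between the minima at the two ends of the path.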